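Let us put on the board what the forecaster had and what it lacked. It had the structures, the bonds that change, the level, the medium and the question; it had no length, no bond order and no energy from the calculation. Here is the drawing that it worked from, and that we work from too: `C[C:9]#[N+:8][N-:6]c1ccccc1.CC(=O)O[CH:7]=[CH2:3]>>CC(=O)O[C@H:7]1[C:9](C)=[N:8][N:6](c2ccccc2)[CH2:3]1`.

As drawn, from left to right, this step is a 1,3-dipolar cycloaddition of a nitrile imine to an alkene.

Partner A is `C[C:9]#[N+:8][N-:6]c1ccccc1`, which bears N6, N8 and C9, and partner B is `[CH2:3]=[CH:7]OC(C)=O`, which bears C3 and C7.

Let us walk along the atoms. In partner A a methyl group sits on C9, C9 is joined by a triple bond to N8, and N8 is joined to N6, which carries the phenyl group. N8 has a formal positive charge and N6 a formal negative charge. In partner B, C7 bears the oxygen of the ester group and is joined by a double bond to C3, a methylene end. Two bonds form, C9-C7 and N6-C3. C7-C3 drops to a single bond, and C9-N8 drops to a double bond. The product is drawn with a five-membered ring.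

Now the forecaster's reasoning, from these structures alone. The forecaster reasoned that partner A would be an electron-rich dipole with its largest frontier coefficient on C9. It reasoned that the oxygen lone pair would polarize partner B. It expected C3 to be the electron-rich end and C7 the electron-poor end. The forecaster concluded that pairing C9 with C7 and N6 with C3 would run against the natural polarity matching. It expected a barrier somewhat above that of a well matched cycloaddition of this dipole with a simple alkene. The forecaster thought that the reactivity of the dipole would hold that barrier down. It reasoned that the phenyl group on N6 would dampen that terminus slightly, and it reasoned that the methyl group on C9 would hinder approach to C7. It concluded with one figure for the barrier above the complex of the two partners.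

The forecaster assumed that the mismatched polarity would leave the transition state only mildly asynchronous. It thought that the carbon-carbon bond would form more tightly, and it expected C9-C7 to be the shorter partial bond with N6-C3 slightly longer. The forecaster pictured both partial bonds still distant from their final lengths and the dipole only partly bent. It concluded that the transition state would be central.

Now we turn to the calculation, and we begin at the saddle point itself. This structure carries a single imaginary frequency of 367i cm-1, and the path runs in one stage.

How high is the climb to it? The convention goes on the board before any energy: unless something else is named, barriers are counted from the complex of the two partners and given in electronic energy, in the gas phase, at ωB97M-V/def2-TZVP//B3LYP-D3(BJ)/def2-SVP. One set of structures, the saddle point and the minima on both sides as optimised at B3LYP-D3(BJ)/def2-SVP, gives a barrier in electronic energy above the complex of the two partners in the gas phase of 12.6 kcal/mol at B3LYP-D3(BJ)/def2-SVP, 11.1 kcal/mol at B3LYP-D3(BJ)/6-31G(d), 16.5 kcal/mol at M06-2X/def2-TZVP, 15.2 kcal/mol at ωB97X-D/6-311+G(d,p) and 14.7 kcal/mol at ωB97M-V/def2-TZVP. The blind forecast of 15.0 kcal/mol for the barrier in electronic energy above the complex of the two partners at ωB97M-V/def2-TZVP//B3LYP-D3(BJ)/def2-SVP in the gas phase lies 0.3 kcal/mol over the calculated value and counts as a hit.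

For the whole step the calculation gives a -58.9 kcal/mol reaction energy in electronic energy between the minima at the two ends of the path at ωB97M-V/def2-TZVP//B3LYP-D3(BJ)/def2-SVP in the gas phase.

Where does the cost of reaching the saddle point sit? The electronic distortion energy of partner A at B3LYP-D3(BJ)/def2-SVP in the gas phase, 12.1 kcal/mol, is larger than that of partner B, 4.8 kcal/mol. Against that stands an electronic interaction energy of -15.2 kcal/mol between the two distorted partners at the transition state at B3LYP-D3(BJ)/def2-SVP in the gas phase.

Let us go to the geometry, one forming bond at a time. The optimised structure has C9-C7 measuring 2.28 Å at the transition state. The forecast of 2.25 Å for C9-C7 is 0.03 Å shorter than the calculated value and counts as a hit. On the other side of the ring in the making, we find N6-C3 measuring 2.36 Å. The forecast of 2.35 Å for N6-C3 is 0.01 Å shorter than the calculated value and counts as a hit. The path ends with C9-C7 measuring 1.52 Å at the product end of the path and N6-C3 measuring 1.46 Å.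

One definition goes on the board now: by bond order is meant the Wiberg bond order in the IAO basis, by charge the IAO charge, at B3LYP-D3(BJ)/def2-SVP. The bond order of C9-C7 at the transition state, 0.27, and that of N6-C3, 0.23, are about the same. At the two bonds drawn as multiple in the reactants, the saddle point has a C9-N8 bond order of 2.09 at the transition state and a C7-C3 bond order of 1.63.

What do these orders say about the position on the path? C9-C7 has made 28% of its change in bond order, and N6-C3 has made 23% of its change in bond order. On average the two forming bonds stand at 26% of their change in bond order. The same structure has a synchronicity of 0.92 at the transition state. C9-C7 makes up 69% of the stretching of the two forming bonds in the imaginary mode, and N6-C3 makes up 31% of the stretching of the two forming bonds in the imaginary mode. As to the look of the transition state, the blind forecast that the transition state would be central does not hold: the saddle point is early.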